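You have `C[CH:7]=[CH2:3].O=[C:9]1NC[C:4]1=O>>C[CH:7]1[C:9](=O)NC[C:4](=O)[CH2:3]1` in front of you, and the groups at the reacting atoms can be read straight off it: a methyl group on C7, two hydrogens on C3, and a carbonyl oxygen on each of C9 and C4. The class of this step gathers steps that start from two molecules, drawn from a public data set and recomputed at one level, in each of which, as here, two carbon-carbon bonds form, a carbon-carbon bond breaks and a carbon-carbon double bond becomes a single bond. The sorting looks at the changing bonds and at which of them share an atom, at nothing beyond in the molecules; the members hold up to 10 non-hydrogen atoms.

What are the two molecules? The alkene is propene, `[CH2:3]=[CH:7]C`: C7 carries the methyl group and one hydrogen, C3 is the methylene end, and a double bond joins the two. The partner, `O=[C:4]1CN[C:9]1=O`, is a four-membered ring of C9, C4, a methylene carbon and a nitrogen. Its two carbonyl carbons are bonded to each other: C9 is the amide carbonyl, attached to the nitrogen, and C4 is the ketone carbonyl, attached to the ring methylene.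

Which bonds change? C9-C4 breaks, C7-C9 forms, C3-C4 forms, and C7-C3 drops to a single bond. At the saddle point the reacting atoms C3, C4, C7 and C9 form a ring of four atoms. And what do you get? The product, `C[CH:7]1[CH2:3][C:4](=O)CN[C:9]1=O`, is a six-membered ring with the two alkene carbons now standing between the carbonyl carbons: C7 bears the methyl group and one hydrogen and is bonded to C9, while C3 is a methylene bonded to C4.

B3LYP-D3(BJ)/def2-SVP, gas phase, for energies, geometries and harmonic frequencies alike; in this class two molecules meet at the saddle point, and both barriers count from the separated molecules. The zero-point energy is the vibrational energy left at absolute zero; the saddle point's share less the starting point's is added to the electronic barrier. This step's barrier: 38.9 kcal/mol in electronic energy, 40.1 kcal/mol with zero-point energy; the correction is +1.2 kcal/mol. 186 steps of the class are counted: their median correction is +0.9 kcal/mol, and four of five run from +0.1 kcal/mol to +1.5 kcal/mol; this step's correction lies inside that range. Adding 0.9 kcal/mol to the electronic barrier of each of these steps gave the one with zero-point energy to within 0.8 kcal/mol in at least four cases in five: the margin to keep. Checked on this step itself: 39.8 kcal/mol from the rule, 40.1 kcal/mol from the calculation, a distance of 0.3 kcal/mol, inside the margin.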